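The ring of atoms in which the bonds change, in the step `FC(F)(F)C(F)(F)[CH2:6][CH2:9][O:8][CH:3]=[O:4]>>[OH:4][CH:3]=[O:8].FC(F)(F)C(F)(F)[CH:6]=[CH2:9]`, has six members at the saddle point: H6, O4, C3, O8, C9 and C6. On the left stands the formate ester `[O:4]=[CH:3][O:8][CH2:9][CH2:6]C(F)(F)C(F)(F)F`, in which a four-carbon chain is joined through O8 to the formyl carbon C3. On the right stand formic acid `[O:8]=[CH:3][OH:4]` and the fluorinated alkene `[CH2:9]=[CH:6]C(F)(F)C(F)(F)F`, so one molecule gives two. The step drawn here, read from left to right, is an ester pyrolysis (syn elimination of an acid from a carboxylic or carbonic ester). The chain of the ester runs from C9, a methylene carbon bonded to O8, to C6, a second methylene carbon, and on to a pentafluoroethyl group. C6 carries H6, one other hydrogen and that pentafluoroethyl group, whose carbon on C6 bears two fluorine atoms and whose end carbon bears three. C9 carries two hydrogens and is otherwise bonded to C6 and O8. C3 carries one hydrogen, the carbonyl oxygen O4 and the ester oxygen O8. The hydrogen H6 moves from carbon to oxygen: H6-C6 breaks and H6-O4 forms. C9-O8 breaks as well, and this parts the chain from the formyl unit. That makes one bond formed and two broken. Three other bonds change their order: C6-C9 rises to a double bond, O8-C3 rises to a double bond and C3-O4 drops to a single bond. The two oxygens thereby exchange their roles: O4, the carbonyl oxygen of the ester, becomes the hydroxyl oxygen of formic acid and holds H6, while O8, the bridging oxygen of the ester, becomes the carbonyl oxygen of the acid. The hydrogen on C3 stays on C3 as the formyl hydrogen of the acid. In the alkene, C9 is a methylene end with its two hydrogens, and C6 keeps one hydrogen and bears the pentafluoroethyl group directly on the double bond. The two carbons and five fluorine atoms of that group stand outside the ring of reacting atoms, and their bonds are drawn alike on both sides. How far a bond has come means the share that it has made of its change in Wiberg bond order between the path's two ends; energies are electronic, at B3LYP-D3(BJ)/def2-SVP, in the gas phase, counted from the minimum at the reactant end of the path. 45.7 kcal/mol is the barrier, +14.6 kcal/mol the reaction energy. The saddle point in numbers: H6-O4 1.20 Å (bond order 0.45), H6-C6 1.43 Å (bond order 0.37) and C9-O8 1.86 Å (bond order 0.47). The 208 steps of its class, computed alike, have a median of 53% for how far the three forming and breaking bonds have come at the saddle point, and eight of ten lie between 50% and 55%; here it is 55% on the mean: this step lies at the upper edge of that span, within a point of its end. Cut in two at their median reaction energy, +8.8 kcal/mol, these steps stand so: the less uphill half has its saddle points at a median of 52%, the other half at 53%: within a point of each other: in this class the two halves do not part; this step is of the more uphill half. Beside two other classes computed alike, from the most downhill on, each with its median reaction energy and the median of how far the bonds have come at its saddle points: 259 steps of the kind a 1,3-dipolar cycloaddition of an azomethine ylide to an alkene: -43.0 kcal/mol, 27%; 32 steps of the kind a 1,3-dipolar cycloaddition of a nitrone to a thiocarbonyl group: -15.2 kcal/mol, 34%; this step's own class, 208 steps: +8.8 kcal/mol, 53%. Within 3 points of the median of this step's class: there lie eight of ten or more of its steps, and so much a next step of the class has to allow for.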